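A: Four bonds change in `C[Si](C)(C)c1cc[c:4](-[c:3]2[n:8][o:2][c:6](=O)[o:7]2)cc1>>C[Si](C)(C)c1cc[c:4]([N:8]=[C:3]=[O:7])cc1.O=[C:6]=[O:2]`: C4-N8 forms, and C4-C3, N8-O2 and C6-O7 break. The reactant holds a five-membered ring. The ring carbon C4 of the benzene ring is bonded to C3. C3-O7 and O2-C6 each rise to a double bond, and the departing molecule holds C6 and O2. As drawn, from left to right, this step is a loss of carbon dioxide from a dioxazolone to an isocyanate (the Lossen type).

B: So C4 moves from C3 to N8, and the ring opens. What is open here? How high is the saddle point of this step, and is that height one number or several?

A: We start from the convention. Energies are given in electronic energy at ωB97M-V/def2-TZVP//B3LYP-D3(BJ)/def2-SVP in the gas phase, unless something else is named, and a barrier is counted from the reactant at its lowest located minimum. The step carries a barrier in electronic energy above the reactant at its lowest located minimum at ωB97M-V/def2-TZVP//B3LYP-D3(BJ)/def2-SVP in the gas phase that comes to 45.1 kcal/mol.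

B: That is the bare electronic energy. What comes with zero-point energy?

A: With it the step carries a barrier in electronic energy with zero-point energy above the reactant at its lowest located minimum at ωB97M-V/def2-TZVP//B3LYP-D3(BJ)/def2-SVP in the gas phase that comes to 41.8 kcal/mol.

B: And enthalpy?

A: That scale brings a barrier in enthalpy above the reactant at its lowest located minimum at ωB97M-V/def2-TZVP//B3LYP-D3(BJ)/def2-SVP in the gas phase that comes to 42.6 kcal/mol.

B: Then free energy.

A: The harmonic treatment yields a barrier in free energy (harmonic, 1 atm) above the reactant at its lowest located minimum at ωB97M-V/def2-TZVP//B3LYP-D3(BJ)/def2-SVP in the gas phase that comes to 40.4 kcal/mol. For the shift alone, going from electronic energy to free energy (harmonic, 1 atm) at B3LYP-D3(BJ)/def2-SVP in the gas phase lowers the barrier, counted from the reactant at its lowest located minimum, by 4.7 kcal/mol.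

B: What does the treatment of low modes after Grimme yield?

A: That treatment yields a barrier in free energy (low modes after Grimme, 1 atm) above the reactant at its lowest located minimum at ωB97M-V/def2-TZVP//B3LYP-D3(BJ)/def2-SVP in the gas phase that comes to 40.9 kcal/mol.

B: What does a standard state mean for these free energies?

A: A standard state is the pressure or concentration at which each species is taken when its free energy is quoted, and for a dissolved species that is a chosen concentration.

B: Then go from pressure to concentration.

A: The harmonic treatment now has a barrier in free energy (harmonic, 1 M) above the reactant at its lowest located minimum at ωB97M-V/def2-TZVP//B3LYP-D3(BJ)/def2-SVP in the gas phase that comes to 40.4 kcal/mol. The treatment after Grimme now has a barrier in free energy (low modes after Grimme, 1 M) above the reactant at its lowest located minimum at ωB97M-V/def2-TZVP//B3LYP-D3(BJ)/def2-SVP in the gas phase that comes to 40.9 kcal/mol.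

B: From where is each of these counted? There is one reactant, so no complex of two partners enters.

A: The reactant end of the path is a starting point of its own. There the step carries a barrier in electronic energy above the minimum at the reactant end of the path at ωB97M-V/def2-TZVP//B3LYP-D3(BJ)/def2-SVP in the gas phase that comes to 45.1 kcal/mol.

B: Where does the step lead?

A: It ends in `C[Si](C)(C)c1ccc(N=C=O)cc1` and `O=C=O`. The step has a reaction energy in electronic energy between the minima at the two ends of the path at ωB97M-V/def2-TZVP//B3LYP-D3(BJ)/def2-SVP in the gas phase that comes to -40.7 kcal/mol. The path shows a reaction energy in electronic energy between the minima at the two ends of the path at B3LYP-D3(BJ)/def2-SVP in the gas phase that comes to -45.6 kcal/mol.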